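`C[C:7](=[O:2])[CH2:9][C:4](N)=O`

Two bonds carry this rearrangement: C4-O2 forms and C9-C4 breaks. In the reactant `C[C:7](=[O:2])[CH2:9][C:4](N)=O` the amide carbon C4 is attached to the methylene carbon C9, which in turn is attached to the ketone carbon C7; O2 is the ketone oxygen. In the product `C[C:7]([O:2][C:4](N)=O)=[CH2:9]` the amide carbon has moved from carbon to oxygen. As drawn, C7-O2 drops to a single bond and C9-C7 rises to a double bond, leaving a terminal methylene group on an alkene that bears a methyl group and the new oxygen substituent. The whole change reads `C[C:7](=[O:2])[CH2:9][C:4](N)=O>>C[C:7]([O:2][C:4](N)=O)=[CH2:9]`.

At the saddle point the reacting atoms C4, O2, C7 and C9 form a ring of four atoms. That saddle point and the minima on both sides of it were optimised at B3LYP-D3(BJ)/def2-SVP in the gas phase; the other levels discussed below are single points on those structures.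

What remains open is the dependence of the result on the level chosen. How high is the climb through this four-membered arrangement? What does the dispersion term contribute to it? What does a change of level do to the barrier, and what to the energy balance between the two isomers?

A convention is needed before any energy is quoted: what follows is electronic energy at B3LYP-D3(BJ)/def2-SVP in the gas phase wherever nothing else is named, with each barrier counted from the minimum at the reactant end of the path.

The shifts are taken up ahead of the absolute values. On the dispersion correction, at B3LYP-D3(BJ)/def2-SVP, in electronic energy, the D3(BJ) dispersion term moves the barrier, counted from the minimum at the reactant end of the path, by 0.2 kcal/mol, which counts as about the same. For the remaining level, in electronic energy in the gas phase, the change from B3LYP-D3(BJ)/def2-SVP to M06-2X/def2-TZVP//B3LYP-D3(BJ)/def2-SVP raises the barrier, counted from the minimum at the reactant end of the path, by 2.4 kcal/mol.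

The barriers themselves can then be set side by side: keeping the structures of the saddle point and of the minima on both sides as B3LYP-D3(BJ)/def2-SVP gave them, the barrier in electronic energy above the minimum at the reactant end of the path in the gas phase is 67.4 kcal/mol at B3LYP-D3(BJ)/def2-SVP, 67.6 kcal/mol at B3LYP/def2-SVP and 69.8 kcal/mol at M06-2X/def2-TZVP.

The reaction energies are treated separately. At the geometry's own level the calculation finds a reaction energy of 11.1 kcal/mol in electronic energy between the minima at the two ends of the path at B3LYP-D3(BJ)/def2-SVP in the gas phase. With the dispersion term left out, the result is a reaction energy of 10.4 kcal/mol in electronic energy between the minima at the two ends of the path at B3LYP/def2-SVP//B3LYP-D3(BJ)/def2-SVP in the gas phase. The third level yields a reaction energy of 8.9 kcal/mol in electronic energy between the minima at the two ends of the path at M06-2X/def2-TZVP//B3LYP-D3(BJ)/def2-SVP in the gas phase.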